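`O=c1o[cH:6][cH:5][cH:3][c:7]1Cl.CC(C)(C)[C:4]#[CH:1]>>CC(C)(C)[C:4]1=[CH:1][C@@:7]2(Cl)C(=O)O[C@@H:6]1[CH:5]=[CH:3]2`

`O=c1o[cH:6][cH:5][cH:3][c:7]1Cl.[CH:1]#[CH:4]>>O=C1O[C@@H:6]2[CH:5]=[CH:3][C@@:7]1(Cl)[CH:1]=[CH:4]2`

One class holds both reactions shown: taken from left to right as drawn, either one is a Diels-Alder reaction of a 2-pyrone with an alkyne.

Notes to self. Same in the tert-butyl member and the hydrogen member: the left-hand side holds one pyrone, a six-membered ring with a ring oxygen and a carbonyl group beside it, plus one alkyne. In the pyrone, C7 carries the chlorine and stands next to the carbonyl carbon, C6 is bonded to the ring oxygen, and C3 and C5 lie between C7 and C6. The alkyne is C1-C4, with hydrogen on C1. The right-hand side is one bridged bicyclic molecule. New on the right: C7-C1 and C6-C4, two bonds that tie the alkyne across the pyrone ring. Gone: no bond breaks as drawn. C7-C3 and C5-C6 each drop to a single bond, C3-C5 rises to a double bond, and C1-C4 is a triple bond on the left and a double bond on the right. C7 and C6 are now the bridgeheads, joined by three bridges: the carbonyl carbon with the ring oxygen, C3 with C5, and C1 with C4. The one changed group stands on C4: tert-butyl in the tert-butyl member, hydrogen in the hydrogen member. On the left it sits directly on an alkyne carbon whose bonds change. On the right it is still on C4, an end of the new bond C6-C4.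

Reactants and products keep the structures optimised at B3LYP-D3(BJ)/def2-SVP, where their harmonic frequencies are computed as well; right-hand side less left-hand side, taken between the separate, relaxed molecules of the two sides: that is either member's reaction energy; lower means more negative or less positive, and a lower member is named only where the two differ by more than 1.0 kcal/mol; the level B3LYP-D3(BJ)/def2-SVP and the gas phase are common to the four reaction energies; free energy is meant at 298.15 K, with each molecule as an ideal gas at 1 atm; a product that is one molecule has less free motion than the two reactants had, and only the free energy counts that loss of entropy. The reaction energies in electronic energy are -36.4 kcal/mol (the tert-butyl member) and -36.8 kcal/mol (the hydrogen member); with a difference of 0.4 kcal/mol no lower member is named. Taken in free energy, the reaction energy is -18.9 kcal/mol in the tert-butyl member's case and -21.0 kcal/mol in the hydrogen member's: a difference of 2.1 kcal/mol, and the hydrogen member lies lower. The hydrogen member's reaction energy less the tert-butyl member's equals the energy of an exchange on paper, in which the hydrogen member's reaction runs forwards and the tert-butyl member's backwards. On going from electronic energy to free energy the reaction energy of the tert-butyl member shifts by +17.5 kcal/mol, the one of the hydrogen member by +15.8 kcal/mol; that takes the difference from -0.4 kcal/mol to -2.1 kcal/mol: a change of 1.7 kcal/mol. For this class the count runs over 533 pairs, which draw on 315 reactions: by size, reaction energies shift by 17.9 kcal/mol in the median and differences change by 0.6 kcal/mol; eight in ten differences change by no more than 1.9 kcal/mol; a lower member is named in electronic energy in 414 pairs; in free energy that member stays lower in 359, gives way in 2, and the call is too close in 53; this pair was itself counted. If the pair is a new one of this class, take the difference in free energy to be its value in electronic energy: within 1.9 kcal/mol of that value eight times out of ten; of the 414 ranked pairs the ranking survives in 359; for a single reaction energy the median shift is 17.9 kcal/mol, two times the difference's 0.6 kcal/mol or more; the counts compare one setting with the other and give no verdict on the harmonic treatment. In this pair the difference changes by 1.7 kcal/mol, within the rule's 1.9 kcal/mol; in electronic energy no lower member can be named, while in free energy the hydrogen member lies lower.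

How often such an estimate holds was counted on some computed cases of the class; for further cases it may hold less often.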